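`CCOC(=O)[N:9]=[S@:1](C)[CH2:8][CH3:4]`

Bonds to make and break here are H4-N9, H4-C4 and C8-S1, all in `CCOC(=O)[N:9]=[S@:1](C)[CH2:8][CH3:4]>>CCOC(=O)[NH:9][S:1]C.[CH2:8]=[CH2:4]`. As drawn, from left to right, this step is a syn elimination of a sulfilimine over five centres, the nitrogen taking the beta hydrogen, giving an alkene and a sulfenamide.

Left side, one molecule: the sulfilimine `CCOC(=O)[N:9]=[S@:1](C)[CH2:8][CH3:4]`. Its sulfur, S1, is a stereocentre as drawn and carries three groups: a methyl group, an ethyl group bound through C8, and N9. C8 is a methylene carbon. C4, the end of the ethyl group, is a methyl carbon and holds H4 among its three hydrogens. N9 has no hydrogen on this side, and its other substituent is an ethoxycarbonyl group.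

Right side, two molecules: the sulfenamide `CCOC(=O)[NH:9][S:1]C` and ethene `[CH2:8]=[CH2:4]`. H4 passes from C4 to N9: H4-N9 forms and H4-C4 breaks in the same step. C8-S1 breaks, which takes both ethyl carbons off sulfur. C4-C8 rises to a double bond, and each of those two carbons ends up with two hydrogens. In the sulfenamide, N9 carries the former H4, S1 and the ethoxycarbonyl group, while S1 has just two neighbours, N9 and the methyl group. The link between sulfur and nitrogen is drawn double in the sulfilimine and single in the sulfenamide.

Both levels are run on one set of geometries, from B3LYP-D3(BJ)/def2-SVP; each reaction energy is taken between the separate, relaxed molecules of the two sides; the energies are electronic, in the gas phase. This step's reaction energy reads -11.1 kcal/mol at B3LYP/def2-SVP and -5.5 kcal/mol at B3LYP-D3(BJ)/def2-SVP, a shift of +5.6 kcal/mol. Among the 95 steps counted for this class, the median shift is +6.2 kcal/mol, with eight of ten between +5.5 kcal/mol and +9.0 kcal/mol; this step, one of those counted, lies inside that span. As to a further step of the class, add 6.2 kcal/mol to its reaction energy at B3LYP/def2-SVP to estimate the one at B3LYP-D3(BJ)/def2-SVP; 2.8 kcal/mol is the margin, as far as that span reaches from the median; the margin tells how well the one level can stand in for the other in this class, not how accurate either is. On this step: -11.1 kcal/mol plus 6.2 kcal/mol gives -4.9 kcal/mol, where B3LYP-D3(BJ)/def2-SVP gives -5.5 kcal/mol, a gap of 0.6 kcal/mol, inside the margin; the rule aside, 5.6 kcal/mol separates the value at B3LYP/def2-SVP from the value at B3LYP-D3(BJ)/def2-SVP.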